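The bonds to be made in `O=C1CC[N+:3](=[CH2:7])[N-:2]1.Clc1cccc(C[C:5]#[CH:8])c1>>O=C1CC[N:3]2[CH2:7][CH:8]=[C:5](Cc3cccc(Cl)c3)[N:2]12` are C7-C8 and N2-C5, and the bonds to be given up in part are C7-N3 and C8-C5. The step drawn here, read from left to right, is a 1,3-dipolar cycloaddition of an azomethine imine to an alkyne. The first partner, `[CH2:7]=[N+:3]1CCC(=O)[N-:2]1`, is a five-membered ring of two adjacent nitrogen atoms, two methylene carbons and a carbonyl carbon. N2 stands between the carbonyl carbon and N3 and bears a formal negative charge. N3 bears a formal positive charge and, outside the ring, a double bond to the methylene carbon C7. The second partner, `[CH:8]#[C:5]Cc1cccc(Cl)c1`, is a terminal alkyne: C8 carries one hydrogen, and C5 carries a methylene group attached to a benzene ring, with a chlorine atom meta to that methylene on the ring. The product, `O=C1CC[N:3]2[CH2:7][CH:8]=[C:5](Cc3cccc(Cl)c3)[N:2]12`, is a bicycle with no formal charges, in which two five-membered rings share the nitrogen-nitrogen bond. The new ring runs N3, C7, C8, C5, N2. The alkyne carbon that bears the hydrogen, C8, is the one joined to C7, and the alkyne carbon that bears the substituent, C5, is the one joined to N2. C7-N3 drops to a single bond, and C7 stands as a ring methylene carbon between N3 and C8. C8-C5, a triple bond in the alkyne, is a double bond in the product, and it is the one carbon-carbon multiple bond of the new ring. Each reaction energy is taken between the separate, relaxed molecules of the two sides; one set of geometries, optimised at B3LYP-D3(BJ)/def2-SVP, serves both levels; electronic energies in the gas phase are used throughout. For this step the calculation gives a reaction energy of -57.7 kcal/mol at M06-2X/def2-TZVP and of -61.7 kcal/mol at ωB97M-V/def2-TZVP; the shift is -4.0 kcal/mol. Among the 448 steps counted for this class, the shift has its median at -3.5 kcal/mol; -4.1 kcal/mol to -2.6 kcal/mol holds eight of ten; this step, one of those counted, lies inside that span. On a further step of the class, the estimate of the reaction energy at ωB97M-V/def2-TZVP is the value at M06-2X/def2-TZVP less 3.5 kcal/mol, give or take 0.9 kcal/mol, that span's farthest reach from its median; such a margin covers the move from one level to the other and says nothing of the error left at the second. On this step: -57.7 kcal/mol less 3.5 kcal/mol gives -61.2 kcal/mol; at ωB97M-V/def2-TZVP the calculation gives -61.7 kcal/mol; the two values lie 0.5 kcal/mol apart, inside the margin; without the median shift the two values lie 4.0 kcal/mol apart.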